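`F/[CH:7]=[CH:1]/[CH:5]=[CH2:4].N#C/[CH:2]=[CH:9]/Cl`

Student: How far does the barrier of this cycloaddition depend on the level at which it is evaluated?

Tutor: Start with the ring in which the bonds change. At the saddle point the reacting atoms C4, C5, C1, C7, C9 and C2 form a ring of six atoms, and its shape is endo. The diene `F/[CH:7]=[CH:1]/[CH:5]=[CH2:4]` brings C4, C5, C1 and C7, with the fluorine on C7. The alkene `N#C/[CH:2]=[CH:9]/Cl` brings C2, which bears the cyano group, and C9, which bears the chlorine. Read the drawn structures forward: C4-C2 forms and C7-C9 forms. C4-C5 drops to a single bond, C1-C7 drops to a single bond, and C2-C9 drops to a single bond. C5-C1 rises to a double bond. What comes out is the cyclohexene `N#C[C@@H]1CC=C[C@H](F)[C@H]1Cl`.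

The saddle point and the minima on both sides were optimised at B3LYP-D3(BJ)/def2-SVP; every other level is a single point on those structures. A convention comes next: energies are given in electronic energy at B3LYP-D3(BJ)/def2-SVP in the gas phase, unless something else is named, and a barrier is counted from the separated molecules.

How high is the barrier at each level? What does each of the other levels give for the energy of the reaction? By how much does each differ from the geometry's own level?

The barriers come in order of the level names: keeping the structures of the saddle point and of the minima on both sides as B3LYP-D3(BJ)/def2-SVP gave them, the barrier in electronic energy above the separated molecules in the gas phase is 14.3 kcal/mol at B3LYP-D3(BJ)/def2-SVP, 13.8 kcal/mol at B3LYP-D3(BJ)/6-31G(d), 20.2 kcal/mol at ωB97X-D/6-311+G(d,p) and 18.6 kcal/mol at ωB97X-D/def2-SVP.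

Now the reaction energies. The geometry's own level yields a -44.9 kcal/mol reaction energy in electronic energy between the separate, relaxed molecules of the two sides at B3LYP-D3(BJ)/def2-SVP in the gas phase. With the second basis set the calculation has a -45.2 kcal/mol reaction energy in electronic energy between the separate, relaxed molecules of the two sides at B3LYP-D3(BJ)/6-31G(d)//B3LYP-D3(BJ)/def2-SVP in the gas phase. The next single point returns a -47.6 kcal/mol reaction energy in electronic energy between the separate, relaxed molecules of the two sides at ωB97X-D/6-311+G(d,p)//B3LYP-D3(BJ)/def2-SVP in the gas phase. The remaining one comes out as a -51.6 kcal/mol reaction energy in electronic energy between the separate, relaxed molecules of the two sides at ωB97X-D/def2-SVP//B3LYP-D3(BJ)/def2-SVP in the gas phase.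

Then the shifts of the barrier, in the same order. In electronic energy in the gas phase, the change from B3LYP-D3(BJ)/def2-SVP to B3LYP-D3(BJ)/6-31G(d)//B3LYP-D3(BJ)/def2-SVP moves the barrier, counted from the separated molecules, by 0.5 kcal/mol, which counts as about the same. In electronic energy in the gas phase, the change from B3LYP-D3(BJ)/def2-SVP to ωB97X-D/6-311+G(d,p)//B3LYP-D3(BJ)/def2-SVP raises the barrier, counted from the separated molecules, by 6.0 kcal/mol. In electronic energy in the gas phase, the change from B3LYP-D3(BJ)/def2-SVP to ωB97X-D/def2-SVP//B3LYP-D3(BJ)/def2-SVP raises the barrier, counted from the separated molecules, by 4.3 kcal/mol.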